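`C[c:10]1[n:9][n:11][cH:3][n:7][n:4]1.CS[CH:5]=[CH2:8]>>CS[C@H:5]1[C@:10]2(C)[N:9]=[N:11][C@@H:3]([N:7]=[N:4]2)[CH2:8]1`

`C[c:10]1[n:9][n:11][cH:3][n:7][n:4]1.[CH2:5]=[CH2:8]>>C[C@@:10]12[N:9]=[N:11][C@@H:3]([N:7]=[N:4]1)[CH2:8][CH2:5]2`

The two reactions shown share their class: either one, taken from left to right as drawn, is a Diels-Alder reaction of an azine with an alkene or allene.

Both left-hand sides hold the same six-membered ring of C10, N9, N11, C3, N7 and N4, in which C10 bears a methyl group and C3 a hydrogen atom. The partner of this ring in the methylthio member is an alkene whose double bond joins C5, bearing the methylthio group and one hydrogen atom, to C8, bearing two hydrogen atoms. In the hydrogen member the partner is ethene, with two hydrogen atoms on each of C5 and C8. Each right-hand side is one bicyclic molecule in which three bridges link C10 and C3: N9-N11, N4-N7 and C5-C8. In both members C10-C5 and C3-C8 are new bonds, and no bond between labelled atoms is gone. C5-C8 drops to a single bond. N4-N7 and N9-N11 each rise to a double bond, while C10-N4, C10-N9, N7-C3 and N11-C3 each drop to a single bond. The one changed group stands on C5: the methylthio group in the methylthio member, a hydrogen atom in the hydrogen member. Its sulfur atom is bonded directly to C5 on both sides, and C5 is an atom whose bonds change. On the right-hand side C5 is bonded to C10 and C8.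

The four numbers rest on the structures optimised in the gas phase; neither the kind of energy nor the level changes: each number is an electronic reaction energy at B3LYP-D3(BJ)/def2-SVP; two reaction energies within 1.0 kcal/mol of each other are too close to call; otherwise the more negative one is named as the lower; a reaction energy is, for both members, the difference between the separate, relaxed molecules of the two sides, left-hand side subtracted from right-hand side. Taken in the gas phase, the reaction energy is -20.8 kcal/mol in the methylthio member's case and -24.9 kcal/mol in the hydrogen member's; the two differ by 4.1 kcal/mol, with the hydrogen member the lower. In a conductor-like polarizable continuum model of acetonitrile the methylthio member shows a reaction energy of -19.4 kcal/mol, the hydrogen member one of -24.8 kcal/mol; the two differ by 5.4 kcal/mol, with the hydrogen member the lower. The hydrogen member's reaction energy less the methylthio member's equals the energy of an exchange on paper, in which the hydrogen member's reaction runs forwards and the methylthio member's backwards. From the gas phase to the conductor-like model of acetonitrile, +1.4 kcal/mol is the shift of the methylthio member's reaction energy and +0.1 kcal/mol that of the hydrogen member's; that takes the difference from -4.1 kcal/mol to -5.4 kcal/mol: a change of 1.3 kcal/mol. In this class, where 319 pairs of 277 reactions are counted, the median shift of a reaction energy is 1.5 kcal/mol in size, the median change of a difference 0.7 kcal/mol; eight in ten differences change by 1.3 kcal/mol or less; of 233 pairs with a lower member in the gas phase, that member is still the lower in the conductor-like model of acetonitrile in 207, the other one in none, and the call is too close in 26; this pair was itself counted for the class. If a further pair from the class is to be judged, take the difference in the conductor-like model of acetonitrile to be its value in the gas phase: within 1.3 kcal/mol of that value eight times out of ten; the lower member stays the lower in 207 of 233 pairs that can be ranked; one reaction energy alone shifts by 1.5 kcal/mol in the median, at least double the 0.7 kcal/mol of a difference; the accuracy of the continuum model is not what these counts test. For this pair the rule is off by 1.3 kcal/mol, a miss within the 1.3 kcal/mol that covers eight pairs in ten; and the hydrogen member keeps the lower reaction energy from the gas phase to the conductor-like model of acetonitrile.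

How often such an estimate holds was counted on some computed cases of the class; for further cases it may hold less often.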